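`FC(F)(F)/C=C(C(F)(F)F)/[CH:3]=[CH:1]\[CH:4]=[CH:5]/[CH3:2]`

I start with what is drawn. C2 is a methyl carbon, bonded to C5, at one end of a chain of five carbons. C3 is the other end of that chain. C3 carries an alkene carbon with a trifluoromethyl group on it, and the far carbon of that alkene holds a second trifluoromethyl group. Here is the step: `FC(F)(F)/C=C(C(F)(F)F)/[CH:3]=[CH:1]\[CH:4]=[CH:5]/[CH3:2]>>FC(F)(F)/C=C(\C(F)(F)F)[CH2:3]/[CH:1]=[CH:4]\[CH:5]=[CH2:2]`. The step drawn here, read from left to right, is a [1,5]-sigmatropic hydrogen shift.

I commit to the bonds. H2-C2 breaks and H2-C3 forms. C2-C5 rises to a double bond and C5-C4 drops to a single bond. C4-C1 rises to a double bond and C1-C3 drops to a single bond.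

What sets the height? The forecaster reasoned that a strong carbon-hydrogen bond must stretch and that the chain must close into a tight cyclic geometry. It thought the two trifluoromethyl groups should stay outside the cyclic array and leave its electronic character alone. And the far end of the path? The forecaster reasoned that the product would lose the conjugation running through the three double bonds. It expected the loss of substitution on the double bonds to cost energy as well. The product should therefore lie above the reactant.

Now the height itself. The level is ωB97M-V/def2-TZVP//B3LYP-D3(BJ)/def2-SVP in the gas phase and the energies are given in electronic energy, unless something else is named; a barrier is counted from the reactant at its lowest located minimum. The calculation gives a 39.7 kcal/mol barrier in electronic energy above the reactant at its lowest located minimum at ωB97M-V/def2-TZVP//B3LYP-D3(BJ)/def2-SVP in the gas phase. The blind forecast of 37.0 kcal/mol for the barrier in electronic energy above the reactant at its lowest located minimum at ωB97M-V/def2-TZVP//B3LYP-D3(BJ)/def2-SVP in the gas phase came out 2.7 kcal/mol too low.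

I go through the kinds of energy in turn. With the vibrations in, I write down a 36.7 kcal/mol barrier in electronic energy with zero-point energy above the reactant at its lowest located minimum at ωB97M-V/def2-TZVP//B3LYP-D3(BJ)/def2-SVP in the gas phase. Then comes a 35.9 kcal/mol barrier in enthalpy above the reactant at its lowest located minimum at ωB97M-V/def2-TZVP//B3LYP-D3(BJ)/def2-SVP in the gas phase. The free energy of activation is the difference in free energy between the saddle point and the reactant. Here I have a 38.1 kcal/mol barrier in free energy (harmonic, 1 atm) above the reactant at its lowest located minimum at ωB97M-V/def2-TZVP//B3LYP-D3(BJ)/def2-SVP in the gas phase. Next I note a 37.8 kcal/mol barrier in free energy (low modes after Grimme, 1 atm) above the reactant at its lowest located minimum at ωB97M-V/def2-TZVP//B3LYP-D3(BJ)/def2-SVP in the gas phase. The standard state comes next, and I write a 38.1 kcal/mol barrier in free energy (harmonic, 1 M) above the reactant at its lowest located minimum at ωB97M-V/def2-TZVP//B3LYP-D3(BJ)/def2-SVP in the gas phase and a 37.8 kcal/mol barrier in free energy (low modes after Grimme, 1 M) above the reactant at its lowest located minimum at ωB97M-V/def2-TZVP//B3LYP-D3(BJ)/def2-SVP in the gas phase.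

Now I keep the structures and change the method. On the geometries optimised at B3LYP-D3(BJ)/def2-SVP, the saddle point's and those of the minima on both sides, the barrier in electronic energy above the reactant at its lowest located minimum in the gas phase comes to 36.7 kcal/mol at B3LYP-D3(BJ)/def2-SVP, 41.5 kcal/mol at B3LYP/6-31G(d), 39.5 kcal/mol at ωB97X-D/6-311+G(d,p), 39.9 kcal/mol at ωB97X-D/def2-TZVP and 39.7 kcal/mol at ωB97M-V/def2-TZVP. I set each against the method of the geometry. Going from B3LYP-D3(BJ)/def2-SVP to B3LYP/6-31G(d)//B3LYP-D3(BJ)/def2-SVP, in electronic energy in the gas phase, raises the barrier, counted from the reactant at its lowest located minimum, by 4.8 kcal/mol. Then going from B3LYP-D3(BJ)/def2-SVP to ωB97X-D/6-311+G(d,p)//B3LYP-D3(BJ)/def2-SVP, in electronic energy in the gas phase, raises the barrier, counted from the reactant at its lowest located minimum, by 2.8 kcal/mol, and going from B3LYP-D3(BJ)/def2-SVP to ωB97X-D/def2-TZVP//B3LYP-D3(BJ)/def2-SVP, in electronic energy in the gas phase, raises the barrier, counted from the reactant at its lowest located minimum, by 3.2 kcal/mol.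

What does a surrounding continuum do? Going from the gas phase to a conductor-like polarizable continuum model of acetonitrile at B3LYP-D3(BJ)/def2-SVP, in electronic energy, moves the barrier, counted from the reactant at its lowest located minimum, by 0.2 kcal/mol, which counts as about the same. Next, going from the gas phase to the SMD (solvation model based on density) continuum model of acetonitrile at B3LYP-D3(BJ)/def2-SVP, in electronic energy, moves the barrier, counted from the reactant at its lowest located minimum, by 0.3 kcal/mol, which counts as about the same. Then going from the gas phase to a conductor-like polarizable continuum model of toluene at B3LYP-D3(BJ)/def2-SVP, in electronic energy, moves the barrier, counted from the reactant at its lowest located minimum, by 0.1 kcal/mol, which counts as about the same. Finally, going from the gas phase to the SMD (solvation model based on density) continuum model of toluene at B3LYP-D3(BJ)/def2-SVP, in electronic energy, moves the barrier, counted from the reactant at its lowest located minimum, by 0.4 kcal/mol, which counts as about the same.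

Where does the step lead? The path closes with a reaction energy of 1.7 kcal/mol in electronic energy between the minima at the two ends of the path at ωB97M-V/def2-TZVP//B3LYP-D3(BJ)/def2-SVP in the gas phase. I note a reaction energy of 4.2 kcal/mol in electronic energy between the minima at the two ends of the path at B3LYP-D3(BJ)/def2-SVP in the gas phase. I also write down a reaction energy of 1.3 kcal/mol in electronic energy between the separate, relaxed molecules of the two sides at ωB97M-V/def2-TZVP//B3LYP-D3(BJ)/def2-SVP in the gas phase. The blind forecast of 4.0 kcal/mol for the reaction energy in electronic energy between the separate, relaxed molecules of the two sides at ωB97M-V/def2-TZVP//B3LYP-D3(BJ)/def2-SVP in the gas phase came out 2.7 kcal/mol too high.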